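Which bonds have to be made and which broken, between which labelled atoms, in `COCC(C)(C)[C:9]1([Cl:7])[N:5]=[N:1]1>>COCC(C)(C)[C:9][Cl:7].[N:5]#[N:1]`? The step drawn here, read from left to right, is a loss of dinitrogen from a diazirine to a carbene.

What does the reactant hold at these atoms? It is built on a three-membered ring of C9, N5 and N1, in which N5 and N1 are joined by a double bond. Neither nitrogen carries a substituent or a hydrogen. C9, the one carbon of the ring, has four bonds: one to each nitrogen, one to Cl7 and one to a saturated carbon. That carbon holds two methyl groups and a methoxymethyl group, whose oxygen stands three bonds from C9. No atom of the reactant carries a formal charge.

Which bonds change? Two bonds break, C9-N5 and C9-N1, and the ring opens with them. No new bond forms.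

What is new in the products? N5 and N1 now stand as a molecule of their own, joined by a triple bond. C9 now bears two substituents, Cl7 and the saturated carbon, and it is the carbene centre of the second product, with no hydrogen on it.

One level throughout, B3LYP-D3(BJ)/def2-SVP, geometries and harmonic frequencies included; 298.15 K, an ideal gas at 1 atm; in this class one molecule passes through the saddle point; each barrier is taken from the reactant at its lowest located minimum. Three terms lead from the electronic barrier to the free energy of activation: zero-point energy, thermal enthalpy, and minus the temperature times the entropy, each as a change. This step's barrier is 35.4 kcal/mol in electronic energy and 32.6 kcal/mol in free energy: a correction of -2.8 kcal/mol. Taken alone the entropy term amounts to -0.9 kcal/mol; with one molecule, translation is kept and rotation nearly so, and what changes is vibration.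

Among 106 steps of this class the correction runs from -3.0 kcal/mol to -1.3 kcal/mol in four cases of five, with -2.3 kcal/mol as its median; the step told here lies inside that range. Take 2.3 kcal/mol off a further step's electronic barrier to estimate its barrier in free energy; of the class's counted steps at least four in five lay within the margin, 1.0 kcal/mol. Checked on this step itself: 33.1 kcal/mol from the rule, 32.6 kcal/mol from the calculation, a distance of 0.5 kcal/mol, inside the margin.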